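The forecaster's first thought on this chain was that its two unsaturated ends should reach each other: `CC(=O)OC[C:8](COC/[CH:6]=[CH:4]/[CH:1]=[CH2:3])=[CH2:2]>>CC(=O)OC[C@@:8]12COC[C@@H:6]1[CH:4]=[CH:1][CH2:3][CH2:2]2`. The step drawn here, read from left to right, is an intramolecular Diels-Alder reaction.

I read the labels and commit to them. The conjugated unit runs from C6 through C4 and C1 to C3. Its double bonds are C4-C6 and C3-C1. The other alkene is C2-C8, and C2 is a methylene end, as C3 is. C8 carries two methylene arms. One arm bears the ester group. The other arm leads through an ether oxygen and a further methylene to C6. So three atoms link C6 and C8: carbon, oxygen, carbon.

Now the bookkeeping. Two bonds form, C3-C2 and C6-C8. C1-C4 rises to a double bond. C3-C1, C4-C6 and C2-C8 each drop to a single bond. I count the rings of the product: a five-membered ring that holds the oxygen, fused to a six-membered ring with one double bond. C8 ends up quaternary.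

What did the forecaster make of this? The forecaster reasoned that neither partner was electronically activated. It thought the dienophile carried only alkyl-type substituents, and that the diene had just one. It thought the tether should help a little. It reasoned that bending so short a tether should cost a little. It expected a further small cost at C8 as that carbon turned quaternary. The forecaster reasoned its way from these terms to one figure for the barrier.

The geometry came next in its mind. The forecaster argued that the tether should force C6 and C8 into proximity. The forecaster expected C6-C8 to be the longer partial bond because it would reach a disubstituted carbon. It expected C3-C2 to be the shorter one because both its ends would be unsubstituted. The forecaster concluded that the transition state would be central, neither reactant-like nor product-like.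

I turn to the calculation and take the height of the step. Unless something else is named, an energy here is an electronic energy at ωB97M-V/def2-TZVP on geometries from B3LYP-D3(BJ)/def2-SVP in the gas phase, and a barrier is counted from the minimum at the reactant end of the path. The calculation gives a 21.9 kcal/mol barrier in electronic energy above the minimum at the reactant end of the path at ωB97M-V/def2-TZVP//B3LYP-D3(BJ)/def2-SVP in the gas phase. The blind forecast of 27.5 kcal/mol for the barrier in electronic energy above the minimum at the reactant end of the path at ωB97M-V/def2-TZVP//B3LYP-D3(BJ)/def2-SVP in the gas phase lies 5.6 kcal/mol over the calculated value. The step as a whole comes with a -44.1 kcal/mol reaction energy in electronic energy between the minima at the two ends of the path at ωB97M-V/def2-TZVP//B3LYP-D3(BJ)/def2-SVP in the gas phase.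

I move to the saddle point itself. It carries a single imaginary frequency of 454i cm-1. The path has a single stage. The ring fusion there is cis.

Next I take the bond between the two methylene ends. The optimised structure has C3-C2 measuring 2.19 Å at the transition state. The forecast of 2.22 Å for C3-C2 is 0.03 Å longer than the calculated value and counts as a hit. Then the tethered bond. In the same structure I find C6-C8 measuring 2.35 Å. The forecast of 2.30 Å for C6-C8 is 0.05 Å shorter than the calculated value and counts as a hit. For scale I look at the finished rings, with C3-C2 measuring 1.53 Å at the product end of the path and C6-C8 measuring 1.55 Å.

How far along is the saddle point? The charges are IAO charges and the bond orders are of Wiberg's kind, in the IAO basis, at B3LYP-D3(BJ)/def2-SVP. I start with the forming bonds, which show a C3-C2 bond order of 0.40 at the transition state and a C6-C8 bond order of 0.28. The diene's three bonds carry a C1-C4 bond order of 1.37, a C3-C1 bond order of 1.49 and a C4-C6 bond order of 1.52. The alkene stands at a C2-C8 bond order of 1.50. C3-C2 has covered 39% of the way to its product bond order. C6-C8 has covered 29% of the way to its product bond order. The two forming bonds have made 34% of their change in bond order on average. Alongside that I note a synchronicity of 0.85 at the transition state. On the position of the saddle point, the blind forecast that the transition state would be central does not hold: the transition state is early.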